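Student: How high is the barrier for `c1ccc([C:9]2(c3ccccn3)[N:3]=[N:8][CH2:4][S:5]2)nc1>>c1ccc([C-:9](c2ccccn2)[S+:5]=[CH2:4])nc1.[N:3]#[N:8]`, and what does its transition state look like?

Tutor: On seeing these structures, the forecaster thought that the two carbons of the ring were very different. Let us go through the drawing, and then we can follow that thought. The reactant `c1ccc([C:9]2(c3ccccn3)[N:3]=[N:8][CH2:4][S:5]2)nc1` is a five-membered ring of one sulfur, two nitrogens and two carbons. C9 bears two pyridyl rings and is bonded to N3 and S5. C4 is a plain methylene, bonded to N8 and S5. N3 and N8 are joined by a double bond. As drawn, from left to right, this step is a loss of dinitrogen from a 2,5-dihydro-1,3,4-thiadiazole to a reactive thiocarbonyl ylide, which goes on to a thiirane in the Barton-Kellogg olefination. As drawn, C4-N8 and N3-C9 break, the nitrogen pair leaves as `N#N`, and what stays is `[CH2:4]=[S+:5][C-:9](c1ccccn1)c1ccccn1`, with C9, S5 and C4 in a chain.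

Now back to the forecaster. The forecaster reasoned that breaking N3-C9 would leave a carbanionic centre on C9. It expected that centre to be spread into the two pyridyl rings and supported by the neighbouring sulfur. It reasoned that the methylene C4 would gain nothing comparable. So it expected N3-C9 to be stretched well past its equilibrium length at the transition state, and it expected C4-N8 to stay only moderately elongated. It also expected the two pyridyl rings to lower the barrier because they should stabilise the charge separation developing in the ylide. It guessed a number for each of these lengths and one for the barrier. The forecaster pictured one bond substantially broken, the other partly stretched and the nitrogen-nitrogen bond short of a triple bond. It concluded that the transition state would be central.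

Let us turn to the computed structures, one thing at a time. The path runs in one stage. The optimised structure has C4-N8 at 1.47 Å at the reactant end of the path and N3-C9 at 1.49 Å. Moving along the path, the calculation has C4-N8 at 1.82 Å at the transition state. The forecast of 1.85 Å for C4-N8 came out 0.03 Å too long, which counts as a hit. Turning to the other breaking bond, the computed structure shows N3-C9 at 2.26 Å. The forecast of 2.15 Å for N3-C9 came out 0.11 Å too short, which counts as a hit.

Lengths are one way of following a bond, and bond orders are another. The charges are IAO charges and the bond orders are of Wiberg's kind, in the IAO basis, at B3LYP-D3(BJ)/def2-SVP. The two breaking bonds appear as C4-N8 with a bond order of 0.56 at the transition state and N3-C9 with a bond order of 0.32. Three further bonds stand beside them: C4-S5 with a bond order of 1.18, N8-N3 with a bond order of 2.48 and C9-S5 with a bond order of 1.15. How far have the breaking bonds come? C4-N8 has made 44% of its change in bond order, and N3-C9 has made 67% of its change in bond order. The two breaking bonds have made 56% of their change in bond order on average. The blind forecast that the transition state would be central holds: the saddle point is central.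

That leaves the height you asked about. Barriers are counted from the minimum at the reactant end of the path; unless something else is named they are given in electronic energy with zero-point energy, in the gas phase, at ωB97M-V/def2-TZVP//B3LYP-D3(BJ)/def2-SVP. For the step as a whole, the calculation arrives at a reaction energy in electronic energy with zero-point energy between the minima at the two ends of the path at ωB97M-V/def2-TZVP//B3LYP-D3(BJ)/def2-SVP in the gas phase that comes to -6.1 kcal/mol. In the calculation, the molecule must overcome a barrier of 24.1 kcal/mol in electronic energy with zero-point energy above the minimum at the reactant end of the path at ωB97M-V/def2-TZVP//B3LYP-D3(BJ)/def2-SVP in the gas phase. The blind forecast of 22.0 kcal/mol for the barrier in electronic energy with zero-point energy above the minimum at the reactant end of the path at ωB97M-V/def2-TZVP//B3LYP-D3(BJ)/def2-SVP in the gas phase came out 2.1 kcal/mol too low.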